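`CC(C)(C)C[c:9]1[n:4][n:1][n:7](C)[n:8]1`

On the ring carbon C9 of `CC(C)(C)C[c:9]1[n:4][n:1][n:7](C)[n:8]1` sits a methylene group that carries a tert-butyl group, and on the ring nitrogen N7 sits a methyl group. The reaction as drawn is `CC(C)(C)C[c:9]1[n:4][n:1][n:7](C)[n:8]1>>CC(C)(C)C[C:9]#[N+:8][N-:7]C.[N:1]#[N:4]`. As drawn, from left to right, this step is a loss of dinitrogen from a 2-substituted tetrazole to a nitrile imine.

The reactant is a five-membered ring of four nitrogen atoms and one carbon atom. Its atoms run C9, N4, N1, N7, N8, with N8 bonded back to C9. The product side holds two separate molecules. One is dinitrogen, `[N:1]#[N:4]`, made up of N1 and N4. The other, `CC(C)(C)C[C:9]#[N+:8][N-:7]C`, is an open chain: the methylene carbon is attached to C9, C9 to N8, and N8 to N7, which bears the methyl group. This chain carries formal charges, plus on N8 and minus on N7, whereas the reactant and dinitrogen are drawn with none. C9-N4 breaks, and N7-N1 breaks in the same step. These two cuts divide the ring into a fragment of two atoms, N1 and N4, and a fragment of three atoms, C9, N8 and N7. No bond on the product side joins two atoms that were unbonded in the reactant. C9-N8 and N1-N4 are each drawn as a triple bond on the product side.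

All energies are electronic energies in the gas phase; each reaction energy is taken between the separate, relaxed molecules of the two sides; the geometries come from B3LYP-D3(BJ)/def2-SVP and stay the same at both levels. This step's reaction energy reads 27.2 kcal/mol at B3LYP-D3(BJ)/def2-SVP and 20.1 kcal/mol at B3LYP-D3(BJ)/def2-TZVP: the reaction energy shifts by -7.1 kcal/mol. For this class (274 counted steps), the median shift is -7.1 kcal/mol and eight of ten fall between -7.6 kcal/mol and -6.4 kcal/mol; this step, one of those counted, lies inside that span. Given a further step of the class, the reaction energy at B3LYP-D3(BJ)/def2-TZVP is estimated as the one at B3LYP-D3(BJ)/def2-SVP less 7.1 kcal/mol; the margin is 0.7 kcal/mol, as far as that span reaches from the median; such a margin covers the move from one level to the other and says nothing of the error left at the second. Worked on this step, 27.2 kcal/mol less 7.1 kcal/mol makes 20.1 kcal/mol: the value at B3LYP-D3(BJ)/def2-TZVP, to the tenth.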